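Start with the bonds in `CO[C@H:8]1[CH:9]=[C:3](c2ncco2)[C:6]1=O>>CO/[CH:8]=[CH:9]/[C:3](c1ncco1)=[C:6]=O`. C6-C8 breaks. C6-C3 rises to a double bond, C9-C8 rises to a double bond, and C3-C9 drops to a single bond. The methoxy group stands on C8. The ring as drawn has four atoms, and the product as drawn has no such ring. As drawn, from left to right, this step is an electrocyclic ring opening of a cyclobutenone to a vinylketene.

How high is the barrier? And when you quote it, which kind of energy do you mean, which level, which medium? One saddle point carries several numbers, all of them correct, and we will walk through them in turn. The level is ωB97M-V/def2-TZVP//B3LYP-D3(BJ)/def2-SVP in the gas phase and the energies are given in electronic energy, unless something else is named; a barrier is counted from the reactant at its lowest located minimum. On that footing, the calculation gives a barrier of 24.1 kcal/mol in electronic energy above the reactant at its lowest located minimum at ωB97M-V/def2-TZVP//B3LYP-D3(BJ)/def2-SVP in the gas phase.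

Now change the kind of energy. Zero-point energy comes next, and you get a barrier of 22.5 kcal/mol in electronic energy with zero-point energy above the reactant at its lowest located minimum at ωB97M-V/def2-TZVP//B3LYP-D3(BJ)/def2-SVP in the gas phase. For enthalpy, you read a barrier of 22.6 kcal/mol in enthalpy above the reactant at its lowest located minimum at ωB97M-V/def2-TZVP//B3LYP-D3(BJ)/def2-SVP in the gas phase. What about free energy? The saddle point stands at a barrier of 22.4 kcal/mol in free energy (harmonic, 1 atm) above the reactant at its lowest located minimum at ωB97M-V/def2-TZVP//B3LYP-D3(BJ)/def2-SVP in the gas phase. With the other treatment of the low modes, you have a barrier of 22.4 kcal/mol in free energy (low modes after Grimme, 1 atm) above the reactant at its lowest located minimum at ωB97M-V/def2-TZVP//B3LYP-D3(BJ)/def2-SVP in the gas phase. A standard state for a dissolved species is the reference concentration at which its free energy is quoted. Change that reference and you find a barrier of 22.4 kcal/mol in free energy (harmonic, 1 M) above the reactant at its lowest located minimum at ωB97M-V/def2-TZVP//B3LYP-D3(BJ)/def2-SVP in the gas phase. Change both and you find a barrier of 22.4 kcal/mol in free energy (low modes after Grimme, 1 M) above the reactant at its lowest located minimum at ωB97M-V/def2-TZVP//B3LYP-D3(BJ)/def2-SVP in the gas phase.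

And on the level of the geometry itself? Going from electronic energy to electronic energy with zero-point energy at B3LYP-D3(BJ)/def2-SVP in the gas phase lowers the barrier, counted from the reactant at its lowest located minimum, by 1.6 kcal/mol. Going from electronic energy to enthalpy at B3LYP-D3(BJ)/def2-SVP in the gas phase lowers the barrier, counted from the reactant at its lowest located minimum, by 1.5 kcal/mol. Going from electronic energy to free energy (harmonic, 1 M) at B3LYP-D3(BJ)/def2-SVP in the gas phase lowers the barrier, counted from the reactant at its lowest located minimum, by 1.7 kcal/mol.

Next, keep the geometries and change the level. The barrier in electronic energy above the reactant at its lowest located minimum in the gas phase, always with the saddle point and the minima on both sides as optimised at B3LYP-D3(BJ)/def2-SVP, comes to 20.0 kcal/mol at B3LYP-D3(BJ)/def2-SVP, 20.9 kcal/mol at B3LYP/6-31G(d), 23.3 kcal/mol at M06-2X/6-311+G(d,p), 23.6 kcal/mol at ωB97X-D/def2-TZVP and 24.1 kcal/mol at ωB97M-V/def2-TZVP. How does each compare with the level of the geometry? Take them one by one. Set against B3LYP-D3(BJ)/def2-SVP, B3LYP/6-31G(d)//B3LYP-D3(BJ)/def2-SVP moves the barrier, counted from the reactant at its lowest located minimum, by 0.9 kcal/mol, which counts as about the same, both in electronic energy in the gas phase. Then, set against B3LYP-D3(BJ)/def2-SVP, M06-2X/6-311+G(d,p)//B3LYP-D3(BJ)/def2-SVP raises the barrier, counted from the reactant at its lowest located minimum, by 3.3 kcal/mol, both in electronic energy in the gas phase. And then, set against B3LYP-D3(BJ)/def2-SVP, ωB97X-D/def2-TZVP//B3LYP-D3(BJ)/def2-SVP raises the barrier, counted from the reactant at its lowest located minimum, by 3.6 kcal/mol, both in electronic energy in the gas phase.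

Last, what does a continuum around the molecule do to the barrier? You have four settings to look at. For the opening setting, going from the gas phase to a conductor-like polarizable continuum model of acetonitrile at B3LYP-D3(BJ)/def2-SVP, in electronic energy, moves the barrier, counted from the reactant at its lowest located minimum, by 0.4 kcal/mol, which counts as about the same. For the second, going from the gas phase to the SMD (solvation model based on density) continuum model of acetonitrile at B3LYP-D3(BJ)/def2-SVP, in electronic energy, moves the barrier, counted from the reactant at its lowest located minimum, by 0.6 kcal/mol, which counts as about the same. For the third, going from the gas phase to a conductor-like polarizable continuum model of toluene at B3LYP-D3(BJ)/def2-SVP, in electronic energy, moves the barrier, counted from the reactant at its lowest located minimum, by 0.2 kcal/mol, which counts as about the same. For the fourth, going from the gas phase to the SMD (solvation model based on density) continuum model of toluene at B3LYP-D3(BJ)/def2-SVP, in electronic energy, moves the barrier, counted from the reactant at its lowest located minimum, by 0.5 kcal/mol, which counts as about the same.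

Where does the step lead? The opening carries a -8.1 kcal/mol reaction energy in electronic energy between the minima at the two ends of the path at B3LYP-D3(BJ)/def2-SVP in the gas phase. The step carries a -5.7 kcal/mol reaction energy in electronic energy between the minima at the two ends of the path at ωB97M-V/def2-TZVP//B3LYP-D3(BJ)/def2-SVP in the gas phase.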